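Read as drawn, the dipole `[CH2:8]=[NH+:4][CH2-:9]` is bare: its two terminal carbons, C8 and C9, and N4 between them bear hydrogens and no other group. The substitution lies on the alkene `C/[CH:7]=[CH:3]\C1CCCC1`. A methyl group stands on C7, a cyclopentyl group stands on C3, and the double bond holds the two cis. Both groups therefore stand directly on reacting atoms, whereas the reacting carbons of the dipole carry hydrogen alone.

The whole change is drawn as `[CH2:8]=[NH+:4][CH2-:9].C/[CH:7]=[CH:3]\C1CCCC1>>C[C@H:7]1[CH2:8][NH:4][CH2:9][C@H:3]1C1CCCC1`. Two bonds form, C8-C7 and C9-C3. C8-N4 drops to a single bond, and C7-C3 drops to a single bond. The product is a saturated ring of five atoms that contains N4. In that ring C8 stands next to the carbon with the methyl group, and C9 stands next to the carbon with the cyclopentyl group. The nitrogen of the product is neutral, and the formal charges of the dipole are gone.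

Where, then, is the fork? Both paths join C8 to C7 and C9 to C3, so the two are told apart by name: endo and exo. The endo path ends in `C[C@H:7]1[CH2:8][NH:4][CH2:9][C@H:3]1C1CCCC1` and the exo path ends in `C[C@@H:7]1[CH2:8][NH:4][CH2:9][C@@H:3]1C1CCCC1`, two drawings that are mirror images. The hand drawn is arbitrary, as each path gives both enantiomers. The reacting atoms form a ring of five atoms at either transition state.

What should separate two paths that make the same bonds? The forecaster reasoned that the bare dipole offers no group able to attract anything on the alkene. It reasoned that neither the methyl group nor the cyclopentyl group has pi electrons or a heteroatom to interact with the positive nitrogen. The forecaster judged that repulsion alone would remain. The forecaster pictured the cyclopentyl group pressing on the hydrogens of the dipole in the endo geometry. The methyl group should add a smaller push of the same kind. In the exo geometry both groups would have open space. The forecaster expected that the exo path would have the lower barrier, and that a clear gap would separate the two paths.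

Unless the sentence names something else, read every energy as electronic energy at ωB97M-V/def2-TZVP on geometries from B3LYP-D3(BJ)/def2-SVP in the gas phase and every barrier as measured from the separated molecules. On the order of the two barriers, the blind forecast that the exo path would have the lower barrier holds: the barrier in electronic energy above the separated molecules at ωB97M-V/def2-TZVP//B3LYP-D3(BJ)/def2-SVP in the gas phase on the exo path, 2.0 kcal/mol, is lower than that on the endo path, 3.1 kcal/mol. As for the size of the gap, the blind forecast of 2.0 kcal/mol for the gap by which the exo path would lie below the other, both barriers taken in electronic energy above the separated molecules at ωB97M-V/def2-TZVP//B3LYP-D3(BJ)/def2-SVP in the gas phase, came out 0.9 kcal/mol too large, which counts as a hit.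

The exo path is favoured over the endo path, of the paths computed, and the barrier in electronic energy above the separated molecules at ωB97M-V/def2-TZVP//B3LYP-D3(BJ)/def2-SVP in the gas phase of the endo path lies 1.1 kcal/mol above that of the exo path.

What do the two transition states look like? One convention comes in here: the bond orders are of Wiberg's kind, in the IAO basis and the charges are IAO charges, at B3LYP-D3(BJ)/def2-SVP. Along the reaction coordinate, the transition state is early in both paths. The two new bonds of each path come next. On the endo path, C8-C7 and C9-C3 are about equally far along at the endo transition state. For the exo path, C8-C7 and C9-C3 are about equally far along at the exo transition state. Set side by side, the two paths are about the same in the mean share of their change in bond order that the two forming bonds have made, the charge on C8, the charge on C9, the charge on C7, the charge on C3 and the synchronicity, all at the transition state.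

At the other end of each path lie the products. There, the reaction energy in electronic energy between the separate, relaxed molecules of the two sides at ωB97M-V/def2-TZVP//B3LYP-D3(BJ)/def2-SVP in the gas phase on the exo path, -72.2 kcal/mol, and that on the endo path, -72.1 kcal/mol, are about the same. The small gap between them can only come from the conformers computed.

The transition states can be taken once more, with the functional that produced their geometries: the barrier in electronic energy above the separated molecules at B3LYP-D3(BJ)/def2-SVP in the gas phase on the exo path, -0.2 kcal/mol, and that on the endo path, 0.6 kcal/mol, are about the same.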